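As drawn, both reactions turn a cyano group into an isocyano group on one and the same carbon. In `CC(=O)C[CH:6](N)[C:1]#[N:9]>>CC(=O)C[CH:6](N)[N+:9]#[C-:1]` and in `[H]/N=C(/N)[CH:6](N)[C:1]#[N:9]>>[H]/N=C(/N)[CH:6](N)[N+:9]#[C-:1]`, C6 carries a hydrogen, an amino group, the cyano carbon C1 and one further substituent. C6-C1 breaks and C6-N9 forms, while C1 and N9 stay joined throughout. The one position that varies is that further substituent, which sits directly on C6, the atom that takes part in both changing bonds. In the acetonyl member `CC(=O)C[CH:6](N)[C:1]#[N:9]` a methylene group is bonded to C6 and the ketone carbon stands one bond further out. In the carbamimidoyl member `[H]/N=C(/N)[CH:6](N)[C:1]#[N:9]` the amidine carbon, with its two nitrogens, is itself bonded to C6.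

From the structures alone, the forecaster pictured a bridged arrangement in which the migrating group would take on anionic character and C6 would be left short of electrons. The forecaster reasoned that the amino group would help both members alike, so that the difference should come from the varied substituent. The methylene link was expected to behave like an ordinary alkyl group toward C6, with the carbonyl thought to be too remote to pull much density away. The amidine carbon, in the forecaster's view, would withdraw density right at the reacting centre. A contact between an amidine hydrogen and the departing group could, it thought, offset only part of this.

For the energies that follow, the level is ωB97M-V/def2-TZVP//B3LYP-D3(BJ)/def2-SVP in the gas phase and the energies are given in electronic energy, unless something else is named; a barrier is counted from the minimum at the reactant end of the path. On the order of the two barriers, the blind forecast that the acetonyl member would have the lower barrier holds: the barrier in electronic energy above the minimum at the reactant end of the path at ωB97M-V/def2-TZVP//B3LYP-D3(BJ)/def2-SVP in the gas phase for the acetonyl member, 46.9 kcal/mol, is lower than that for the carbamimidoyl member, 48.4 kcal/mol. The calculation finds that the barrier in electronic energy above the minimum at the reactant end of the path at ωB97M-V/def2-TZVP//B3LYP-D3(BJ)/def2-SVP in the gas phase of the acetonyl member lies 1.5 kcal/mol below that of the carbamimidoyl member. As to the size of that gap, the blind forecast of 2.5 kcal/mol for the gap by which the acetonyl member would lie below the other, both barriers taken in electronic energy above the minimum at the reactant end of the path at ωB97M-V/def2-TZVP//B3LYP-D3(BJ)/def2-SVP in the gas phase, came out 1.0 kcal/mol too large, which counts as a hit.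

The transition states can then be taken bond by bond. For what concerns the progress of a bond, bond orders are Wiberg bond orders in the IAO basis, at B3LYP-D3(BJ)/def2-SVP. The bond that C6 gives up comes up at once: C6-C1 is further along than C6-N9 at the transition state of the acetonyl member, and C6-C1 is further along than C6-N9 at the transition state of the carbamimidoyl member. The optimised saddle point of the acetonyl member shows lengths of 2.32 Å for C6-N9 and 2.27 Å for C6-C1 at the transition state of the acetonyl member. For the new bond, set side by side, C6-N9 at the transition state of the acetonyl member, 2.32 Å, is longer than that bond at the transition state of the carbamimidoyl member, 2.27 Å. Beyond that distance, the two members are about the same in the C6-C1 distance, the mean share of their change in bond order that the two forming and breaking bonds have made and the synchronicity, all at the transition state. Regarding the place along the path, the transition state is central in both members. At the far end of the step, the reaction energy in electronic energy between the minima at the two ends of the path at ωB97M-V/def2-TZVP//B3LYP-D3(BJ)/def2-SVP in the gas phase for the carbamimidoyl member, 16.8 kcal/mol, and that for the acetonyl member, 16.2 kcal/mol, are about the same.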